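Every bond that changes in `C[O:8][CH2:3][C@@H:6](C)[NH:7]C>>C[O:8][C@@H:6](C)[CH2:3][NH:7]C` lies in a ring of four atoms at the saddle point, made up of C3, N7, C6 and O8. In this step, as in every member of its class, a carbon-nitrogen bond forms, a carbon-oxygen bond forms, a carbon-nitrogen bond breaks and a carbon-oxygen bond breaks; the members are steps that start from one molecule, all from two public data sets and recomputed here. Of a structure only the changing bonds, and which of them have an atom in common, decide on membership; 9 non-hydrogen atoms is the largest member's size. The reactant is an open-chain amino ether, and neither it nor the product carries a formal charge as drawn. Its heavy-atom chain runs from the methyl group on O8 through C3 and C6 to N7, which bears a methyl group of its own. O8 is an ether oxygen, bonded to that methyl group and to C3. C3 is a methylene carbon, carrying two hydrogens and bonded to C6. C6 is a stereocentre as drawn, and it bears one hydrogen, a methyl group and N7. N7 is a secondary amine nitrogen with one hydrogen. On the side of the bonds that are lost, C3-O8 breaks and C6-N7 breaks. On the side of the new bonds, C3-N7 forms and C6-O8 forms. The product is a constitutional isomer of the reactant, with the methoxy group on C6 and the methylamino group on C3: C3 bears N7, and C6 bears O8. Measured from the minimum at the reactant end of the path, the two barriers share one level, B3LYP-D3(BJ)/def2-SVP in the gas phase, which also gave geometries and harmonic frequencies; in this class one molecule passes through the saddle point. The zero-point energy is the vibrational energy left at absolute zero; the saddle point's share less the starting point's is added to the electronic barrier. This step has an electronic barrier of 80.9 kcal/mol; with zero-point energy it stands at 77.0 kcal/mol: a correction of -3.9 kcal/mol. Four in five of 104 counted steps of the class show a correction from -4.6 kcal/mol to -2.8 kcal/mol, median -4.0 kcal/mol; this step's correction lies inside that range. On a further step of the class take 4.0 kcal/mol off the electronic barrier and keep a margin of 1.2 kcal/mol: that held in at least four of five counted steps. What the median correction gives here, 76.9 kcal/mol, misses the computed 77.0 kcal/mol by 0.1 kcal/mol: inside the margin.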